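Which bonds have to be made and broken in `c1coc([C:8]2=[CH:7][C@@H:6]3O[C@H:9]2[CH:5]=[CH:3]3)n1>>o1[cH:9][cH:5][cH:3][cH:6]1.c1coc([C:8]#[CH:7])n1`? Two bonds break, C9-C8 and C6-C7, and no pair of atoms that starts unbonded ends up bonded. Everything else you have to account for is a change of order among atoms already joined. C9-C5 rises to a double bond, and C3-C6 rises to a double bond. C5-C3 drops to a single bond. C7-C8 is drawn as a double bond in the reactant and as a triple bond in the product.

As drawn, from left to right, this step is a retro-Diels-Alder loss of an alkyne from a 7-oxanorbornadiene to a furan.

What does the reactant look like, atom by atom? In `c1coc([C:8]2=[CH:7][C@@H:6]3O[C@H:9]2[CH:5]=[CH:3]3)n1` you can walk a six-membered carbon ring: C6, C7, C8, C9, C5, C3, and back to C6. One oxygen atom bridges C6 and C9, and that bridge closes two five-membered rings, one through C7 and C8, the other through C3 and C5. C6 and C9 are therefore the bridgeheads, and each carries the oxygen and one hydrogen. Two carbon pairs span them: C7 and C8 on one side, C3 and C5 on the other, each pair joined by a double bond.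

What leaves, and what remains? The pair C7 and C8 departs with its substituent as the alkyne `c1coc([C:8]#[CH:7])n1`. The oxygen, C6, C3, C5 and C9 remain as the five-membered ring of the furan `o1[cH:9][cH:5][cH:3][cH:6]1`, and the oxygen is bonded to C6 and C9 at both ends of the step.

Now, what does this step carry at its reacting atoms? C8 bears an oxazole ring, attached through the ring carbon that stands between the ring oxygen and the ring nitrogen. C7 bears one hydrogen, and in the alkyne that hydrogen sits on the terminal carbon. You can therefore tell the two breaking bonds apart as drawn: C9-C8 ends at the carbon with the oxazole ring, and C6-C7 ends at the carbon with the hydrogen. C9 is the bridgehead directly bonded to that substituted carbon. C3 and C5 each bear one hydrogen and no substituent. The bonds of the oxazole ring are drawn alike on both sides of the reaction.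

Energies are electronic, at B3LYP-D3(BJ)/def2-SVP in the gas phase, counted from the minimum at the reactant end of the path; how far a bond has come means the share made of its change in Wiberg bond order between the path's two ends. The step has a barrier of 35.8 kcal/mol and a reaction energy of +13.4 kcal/mol. At the saddle point C9-C8 measures 2.16 Å (bond order 0.36) and C6-C7 measures 2.15 Å (bond order 0.40).

60%: so far, on the mean, the two breaking bonds have come at the saddle point; over 90 steps of the class, computed alike, the median is 60%, and the middle eight tenths run from 59% to 62%: this step lies at that median. Up to a reaction energy of +11.2 kcal/mol, their median, these steps make up the less uphill half, with saddle points at a median of 60%; the other half at 61%: within a point of each other: in this class the two halves do not part; this step is of the more uphill half. Three classes, computed alike and ordered by their median reaction energies, each with that median and, behind it, the median of how far the bonds have come at its saddle points: 45 steps of the kind an addition of a singlet carbene to an alkyne (a cyclopropene forms): -66.8 kcal/mol, 26%; 45 steps of the kind a 1,3-dipolar cycloaddition of an azimine to an alkene: -26.9 kcal/mol, 39%; this step's own class, 90 steps: +11.2 kcal/mol, 60%. In this step's class the bonds have come within 2 points of the class's median in eight of ten or more of the steps: so much to allow for on a next step of the class.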